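`COC[C:9](=[O:5])[N:7](C)[SiH3:8]`

A: On the left, a silyl group sits on N7, which also bears a methyl group and the carbonyl carbon C9. C9 carries O5 and a methoxymethyl arm. Here is the step as drawn: `COC[C:9](=[O:5])[N:7](C)[SiH3:8]>>COC/[C:9]([O:5][SiH3:8])=[N:7]\C`.

B: What changes between the two sides?

A: As drawn, from left to right, this step is a 1,3-shift of a silyl group from nitrogen to oxygen.

A: Si8-O5 forms and Si8-N7 breaks. N7-C9 rises to a double bond and C9-O5 drops to a single bond.

B: What would one expect from these structures alone?

A: The forecaster pictured silicon bridging N7 and O5 with five neighbours for a moment. It reasoned that silicon tolerated such bridging. It thought that nitrogen and oxygen were both good donors to silicon. It expected the bending of the silyl group toward O5 to keep the barrier above a trivial rotation.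

B: And the direction of the step?

A: The forecaster reasoned that silicon bound oxygen more strongly than nitrogen. It expected the stabilisation lost from the amide to work against the product. It judged that the preference of silicon for oxygen should win with so simple a silyl group. It concluded that the product should lie below the reactant.

B: What does the calculation find?

A: Barriers are counted from the reactant at its lowest located minimum; unless something else is named they are given in electronic energy, in the gas phase, at ωB97M-V/def2-TZVP//B3LYP-D3(BJ)/def2-SVP. This saddle point has a barrier of 14.2 kcal/mol in electronic energy above the reactant at its lowest located minimum at ωB97M-V/def2-TZVP//B3LYP-D3(BJ)/def2-SVP in the gas phase. On the height of the climb, the blind forecast of 26.0 kcal/mol for the barrier in electronic energy above the reactant at its lowest located minimum at ωB97M-V/def2-TZVP//B3LYP-D3(BJ)/def2-SVP in the gas phase lies 11.8 kcal/mol over the calculated value.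

B: Now add the nuclear terms, one kind of energy at a time.

A: Zero-point energy brings a barrier of 13.3 kcal/mol in electronic energy with zero-point energy above the reactant at its lowest located minimum at ωB97M-V/def2-TZVP//B3LYP-D3(BJ)/def2-SVP in the gas phase. Enthalpy brings a barrier of 13.1 kcal/mol in enthalpy above the reactant at its lowest located minimum at ωB97M-V/def2-TZVP//B3LYP-D3(BJ)/def2-SVP in the gas phase. Free energy brings a barrier of 13.2 kcal/mol in free energy (harmonic, 1 atm) above the reactant at its lowest located minimum at ωB97M-V/def2-TZVP//B3LYP-D3(BJ)/def2-SVP in the gas phase. The treatment of low modes brings a barrier of 13.3 kcal/mol in free energy (low modes after Grimme, 1 atm) above the reactant at its lowest located minimum at ωB97M-V/def2-TZVP//B3LYP-D3(BJ)/def2-SVP in the gas phase.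

B: And the standard state?

A: A standard state is the reference pressure or concentration to which a free energy is referred, for a dissolved species a fixed molar concentration. The molar reference brings a barrier of 13.2 kcal/mol in free energy (harmonic, 1 M) above the reactant at its lowest located minimum at ωB97M-V/def2-TZVP//B3LYP-D3(BJ)/def2-SVP in the gas phase. With the low modes treated, the calculation reaches a barrier of 13.3 kcal/mol in free energy (low modes after Grimme, 1 M) above the reactant at its lowest located minimum at ωB97M-V/def2-TZVP//B3LYP-D3(BJ)/def2-SVP in the gas phase.

B: What happens at the level of the geometries themselves?

A: Going from electronic energy to electronic energy with zero-point energy at B3LYP-D3(BJ)/def2-SVP in the gas phase moves the barrier, counted from the reactant at its lowest located minimum, by 0.9 kcal/mol, which counts as about the same. Likewise, going from electronic energy to free energy (low modes after Grimme, 1 M) at B3LYP-D3(BJ)/def2-SVP in the gas phase moves the barrier, counted from the reactant at its lowest located minimum, by 0.9 kcal/mol, which counts as about the same.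

B: Keep the geometries and change the method. What then?

A: On the geometries optimised at B3LYP-D3(BJ)/def2-SVP, the saddle point's and those of the minima on both sides, the barrier in electronic energy above the reactant at its lowest located minimum in the gas phase comes to 16.2 kcal/mol at B3LYP-D3(BJ)/def2-SVP, 14.9 kcal/mol at B3LYP-D3(BJ)/6-31G(d), 13.4 kcal/mol at PBE0-D3(BJ)/def2-TZVP and 14.2 kcal/mol at ωB97M-V/def2-TZVP.

B: How does each compare with the level of the geometries?

A: Going from B3LYP-D3(BJ)/def2-SVP to B3LYP-D3(BJ)/6-31G(d)//B3LYP-D3(BJ)/def2-SVP, in electronic energy in the gas phase, lowers the barrier, counted from the reactant at its lowest located minimum, by 1.3 kcal/mol. Similarly, going from B3LYP-D3(BJ)/def2-SVP to PBE0-D3(BJ)/def2-TZVP//B3LYP-D3(BJ)/def2-SVP, in electronic energy in the gas phase, lowers the barrier, counted from the reactant at its lowest located minimum, by 2.8 kcal/mol.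

B: Where does the step lead?

A: The path has a reaction energy in electronic energy between the minima at the two ends of the path at ωB97M-V/def2-TZVP//B3LYP-D3(BJ)/def2-SVP in the gas phase that comes to 4.2 kcal/mol. The step also shows a reaction energy in electronic energy between the minima at the two ends of the path at B3LYP-D3(BJ)/def2-SVP in the gas phase that comes to 5.8 kcal/mol. The calculation also yields a reaction energy in electronic energy between the separate, relaxed molecules of the two sides at ωB97M-V/def2-TZVP//B3LYP-D3(BJ)/def2-SVP in the gas phase that comes to 6.6 kcal/mol. The blind forecast of -4.0 kcal/mol for the reaction energy in electronic energy between the separate, relaxed molecules of the two sides at ωB97M-V/def2-TZVP//B3LYP-D3(BJ)/def2-SVP in the gas phase lies 10.6 kcal/mol under the calculated value.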